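`COC(=O)C[C:5]1=[CH:8][CH2:4]O[CH2:9]1`

Notes to self, start with what sits where. The ring has five members, and the ring oxygen is bonded to both C4 and C9. C4 carries H4 and is joined to C8. C9 carries H9 and is joined to C5. C5 and C8 share the drawn ring double bond, and C5 also bears the side chain, a methylene that leads to the methyl ester group. The step as drawn: `COC(=O)C[C:5]1=[CH:8][CH2:4]O[CH2:9]1>>COC(=O)C[c:5]1[cH:8][cH:4]o[cH:9]1.[H][H]`

The step drawn here, read from left to right, is a loss of dihydrogen from a five-membered ring (a 1,4-elimination across the ring).

Reading the drawing: H4-C4 and C9-H9 break, and H4-H9 forms. C4-C8 rises to a double bond, C5-C9 rises to a double bond, and C8-C5 drops to a single bond.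

The forecaster reasoned that the neighbouring oxygen would weaken both carbon-hydrogen bonds somewhat. That was expected to help the saddle point a little. It expected the new hydrogen-hydrogen bond to form late and both carbon-hydrogen bonds to need a long stretch, so the barrier should stay high. The forecaster reasoned that two carbon-hydrogen bonds would be traded for one hydrogen-hydrogen bond, a new carbon-carbon pi bond and the stabilisation of the new ring. It judged that this ring would gain too little to repay the cost, so the electronic energy change should be uphill.

Now the climb itself. Unless something else is named, an energy here is an electronic energy at ωB97M-V/def2-TZVP on geometries from B3LYP-D3(BJ)/def2-SVP in the gas phase, and a barrier is counted from the reactant at its lowest located minimum. The calculation arrives at a barrier in electronic energy above the reactant at its lowest located minimum at ωB97M-V/def2-TZVP//B3LYP-D3(BJ)/def2-SVP in the gas phase that comes to 54.2 kcal/mol. The blind forecast of 52.0 kcal/mol for the barrier in electronic energy above the reactant at its lowest located minimum at ωB97M-V/def2-TZVP//B3LYP-D3(BJ)/def2-SVP in the gas phase lies 2.2 kcal/mol under the calculated value.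

Same saddle point, other kinds of energy. Zero-point energy comes in with a barrier in electronic energy with zero-point energy above the reactant at its lowest located minimum at ωB97M-V/def2-TZVP//B3LYP-D3(BJ)/def2-SVP in the gas phase that comes to 49.9 kcal/mol. Enthalpy brings a barrier in enthalpy above the reactant at its lowest located minimum at ωB97M-V/def2-TZVP//B3LYP-D3(BJ)/def2-SVP in the gas phase that comes to 49.4 kcal/mol. Free energy brings a barrier in free energy (harmonic, 1 atm) above the reactant at its lowest located minimum at ωB97M-V/def2-TZVP//B3LYP-D3(BJ)/def2-SVP in the gas phase that comes to 50.6 kcal/mol.

The low-mode treatment after Grimme gives each vibration an entropy between that of a harmonic oscillator and that of a free rotor, closer to the rotor the softer the vibration, while zero-point energy and enthalpy stay harmonic. That treatment yields a barrier in free energy (low modes after Grimme, 1 atm) above the reactant at its lowest located minimum at ωB97M-V/def2-TZVP//B3LYP-D3(BJ)/def2-SVP in the gas phase that comes to 50.6 kcal/mol. The other standard state comes with a barrier in free energy (harmonic, 1 M) above the reactant at its lowest located minimum at ωB97M-V/def2-TZVP//B3LYP-D3(BJ)/def2-SVP in the gas phase that comes to 50.6 kcal/mol. Its low-mode partner is a barrier in free energy (low modes after Grimme, 1 M) above the reactant at its lowest located minimum at ωB97M-V/def2-TZVP//B3LYP-D3(BJ)/def2-SVP in the gas phase that comes to 50.6 kcal/mol.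

Next, the method, with the geometries kept. On the geometries optimised at B3LYP-D3(BJ)/def2-SVP, the saddle point's and those of the minima on both sides, the barrier in electronic energy above the reactant at its lowest located minimum in the gas phase comes to 51.7 kcal/mol at B3LYP-D3(BJ)/def2-SVP, 53.0 kcal/mol at B3LYP-D3(BJ)/def2-TZVP, 54.9 kcal/mol at ωB97X-D/def2-SVP and 54.2 kcal/mol at ωB97M-V/def2-TZVP. Basis set first: set against B3LYP-D3(BJ)/def2-SVP, B3LYP-D3(BJ)/def2-TZVP//B3LYP-D3(BJ)/def2-SVP raises the barrier, counted from the reactant at its lowest located minimum, by 1.3 kcal/mol, both in electronic energy in the gas phase. Then the functional: set against B3LYP-D3(BJ)/def2-SVP, ωB97X-D/def2-SVP//B3LYP-D3(BJ)/def2-SVP raises the barrier, counted from the reactant at its lowest located minimum, by 3.2 kcal/mol, both in electronic energy in the gas phase.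

Continuum solvent goes last. Going from the gas phase to a conductor-like polarizable continuum model of acetonitrile at B3LYP-D3(BJ)/def2-SVP, in electronic energy, moves the barrier, counted from the reactant at its lowest located minimum, by 0.1 kcal/mol, which counts as about the same, and going from the gas phase to the SMD (solvation model based on density) continuum model of acetonitrile at B3LYP-D3(BJ)/def2-SVP, in electronic energy, moves the barrier, counted from the reactant at its lowest located minimum, by 0.0 kcal/mol, which counts as about the same. For the other solvent, going from the gas phase to a conductor-like polarizable continuum model of toluene at B3LYP-D3(BJ)/def2-SVP, in electronic energy, moves the barrier, counted from the reactant at its lowest located minimum, by 0.0 kcal/mol, which counts as about the same, and going from the gas phase to the SMD (solvation model based on density) continuum model of toluene at B3LYP-D3(BJ)/def2-SVP, in electronic energy, moves the barrier, counted from the reactant at its lowest located minimum, by 0.0 kcal/mol, which counts as about the same.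

Where the step leads comes at the end. The path closes with a 13.4 kcal/mol reaction energy in electronic energy between the minima at the two ends of the path at ωB97M-V/def2-TZVP//B3LYP-D3(BJ)/def2-SVP in the gas phase. Its counterpart is a 12.1 kcal/mol reaction energy in electronic energy between the minima at the two ends of the path at B3LYP-D3(BJ)/def2-SVP in the gas phase. The separated products show a 14.7 kcal/mol reaction energy in electronic energy between the separate, relaxed molecules of the two sides at ωB97M-V/def2-TZVP//B3LYP-D3(BJ)/def2-SVP in the gas phase. The blind forecast of 12.0 kcal/mol for the reaction energy in electronic energy between the separate, relaxed molecules of the two sides at ωB97M-V/def2-TZVP//B3LYP-D3(BJ)/def2-SVP in the gas phase lies 2.7 kcal/mol under the calculated value.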